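`C/[N+:1]([CH2-:3])=[CH:7]\[C:10](C)=[O:2].COC(=O)OC[C:6]#[CH:4]`

Which numbers can be quoted as the barrier of this step? In the ylide, C7 carries an acetyl group and stands doubly bonded to N1, which also bears a methyl group and the methylene end C3. In the alkyne, C4 is the terminal carbon and C6 carries a methylene group that leads to the methyl carbonate. The step as drawn is `C/[N+:1]([CH2-:3])=[CH:7]\[C:10](C)=[O:2].COC(=O)OC[C:6]#[CH:4]>>COC(=O)OC[C:6]1=[CH:4][C@@H:7]([C:10](C)=[O:2])[N:1](C)[CH2:3]1`. The step drawn here, read from left to right, is a 1,3-dipolar cycloaddition of an azomethine ylide to an alkyne. The product holds a five-membered ring. C7-C4 and C3-C6 are the two new bonds. In the transition state, the acetyl carbonyl group is s-cis to the reacting N1-C7 double bond.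

The forecaster reasoned that a bare methylene and a single ketone would leave the ylide weakly stabilized and very reactive. It judged the alkyne to be unactivated. The forecaster expected a barrier that would be low without vanishing. For the reaction energy, the forecaster reasoned that two strong new bonds would replace a weak alkyne pi bond and the high-lying ylide system. It expected a strongly downhill step.

Here the level is ωB97M-V/def2-TZVP//B3LYP-D3(BJ)/def2-SVP in the gas phase, energies are told in electronic energy and a barrier is measured from the separated molecules, save where something else is named. The calculation finds a barrier that comes to 2.6 kcal/mol in electronic energy above the separated molecules at ωB97M-V/def2-TZVP//B3LYP-D3(BJ)/def2-SVP in the gas phase. The blind forecast of 10.0 kcal/mol for the barrier in electronic energy above the separated molecules at ωB97M-V/def2-TZVP//B3LYP-D3(BJ)/def2-SVP in the gas phase proved 7.4 kcal/mol too high.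

With zero-point energy the calculation reaches a barrier that comes to 3.4 kcal/mol in electronic energy with zero-point energy above the separated molecules at ωB97M-V/def2-TZVP//B3LYP-D3(BJ)/def2-SVP in the gas phase. Enthalpy gives a barrier that comes to 3.2 kcal/mol in enthalpy above the separated molecules at ωB97M-V/def2-TZVP//B3LYP-D3(BJ)/def2-SVP in the gas phase.

The free energy of activation is the gap in Gibbs free energy between the transition state and the starting molecules, the quantity that enters a rate constant. Free energy in its harmonic form gives a barrier that comes to 15.2 kcal/mol in free energy (harmonic, 1 atm) above the separated molecules at ωB97M-V/def2-TZVP//B3LYP-D3(BJ)/def2-SVP in the gas phase. At B3LYP-D3(BJ)/def2-SVP in the gas phase, free energy (harmonic, 1 atm) in place of electronic energy raises the barrier, counted from the separated molecules, by 12.6 kcal/mol. Treating the low modes after Grimme yields a barrier that comes to 16.6 kcal/mol in free energy (low modes after Grimme, 1 atm) above the separated molecules at ωB97M-V/def2-TZVP//B3LYP-D3(BJ)/def2-SVP in the gas phase. The other standard state gives a barrier that comes to 13.3 kcal/mol in free energy (harmonic, 1 M) above the separated molecules at ωB97M-V/def2-TZVP//B3LYP-D3(BJ)/def2-SVP in the gas phase and, with the low modes after Grimme, a barrier that comes to 14.7 kcal/mol in free energy (low modes after Grimme, 1 M) above the separated molecules at ωB97M-V/def2-TZVP//B3LYP-D3(BJ)/def2-SVP in the gas phase.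

The path ends with a reaction energy of -67.2 kcal/mol in electronic energy between the minima at the two ends of the path at ωB97M-V/def2-TZVP//B3LYP-D3(BJ)/def2-SVP in the gas phase. It also has a reaction energy of -60.3 kcal/mol in electronic energy between the minima at the two ends of the path at B3LYP-D3(BJ)/def2-SVP in the gas phase. The step shows a reaction energy of -77.9 kcal/mol in electronic energy between the separate, relaxed molecules of the two sides at ωB97M-V/def2-TZVP//B3LYP-D3(BJ)/def2-SVP in the gas phase. The blind forecast of -60.0 kcal/mol for the reaction energy in electronic energy between the separate, relaxed molecules of the two sides at ωB97M-V/def2-TZVP//B3LYP-D3(BJ)/def2-SVP in the gas phase proved 17.9 kcal/mol too high.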